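`C[N:7]([N:4]=[C:5]=O)[CH:2](C)C`

Take the ring of reacting atoms at the saddle point, the four atoms C2, N4, C5 and N7, and start from the drawing: `C[N:7]([N:4]=[C:5]=O)[CH:2](C)C>>C[N:7]1[C:5](=O)[N:4]1[CH:2](C)C`. Sorted by what happens to the bonds, this step stands with steps that start from one molecule, from a public data set, recomputed at one level, in which likewise two carbon-nitrogen bonds form, a carbon-nitrogen bond breaks and a carbon-nitrogen double bond becomes a single bond. The class takes in which changing bonds share an atom and leaves out all else in a structure; in size the members go up to 10 non-hydrogen atoms.

What is the reactant? You have one open-chain molecule, an isocyanate group carried on a nitrogen. Read along the chain: the oxygen is double-bonded to C5, C5 is double-bonded to N4, and N4 is single-bonded to N7. What sits on N7 besides N4? A methyl group and C2, the methine carbon of an isopropyl group; C2 bears two methyl groups and one hydrogen. Which bonds change? At C2, you see that C2-N7 breaks and C2-N4 forms. At C5, N7-C5 forms and N4-C5 drops to a single bond. What is new in the product? A three-membered ring of N4, C5 and N7 closes. C5 is now a ring carbonyl carbon bonded to both nitrogens, N4 bears the isopropyl group, and N7 bears the methyl group.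

One level throughout, B3LYP-D3(BJ)/def2-SVP, gas phase, geometries and harmonic frequencies included; in this class one molecule passes through the saddle point; each barrier is taken from the minimum at the reactant end of the path. At absolute zero the vibrations still hold energy, the zero-point energy; its change up to the saddle point corrects the electronic barrier. This step has an electronic barrier of 87.3 kcal/mol; with zero-point energy it stands at 84.3 kcal/mol: a correction of -3.0 kcal/mol. Over 97 counted steps of the class: a median correction of -1.9 kcal/mol, -3.4 kcal/mol to -1.0 kcal/mol for four in five; this step's correction lies inside that range. With 1.9 kcal/mol taken off, the electronic barrier met the barrier with zero-point energy within 1.5 kcal/mol in at least four of five counted steps; the same serves for a further step of the class. Tried on this step: 87.3 kcal/mol with 1.9 kcal/mol taken off comes to 85.4 kcal/mol; the calculation gives 84.3 kcal/mol: 1.1 kcal/mol off, inside the margin.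

How often such an estimate holds was counted on some computed cases of the class; for further cases it may hold less often.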